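`[Rh+2:2]<-1<-2<-3<-4(<-[c]5([c]4(C)[c-]1([c]2(C)[c]53C)C)C)([O:3]C(C(C)(C)C)=[O:4])<-[n:6]1c([NH:1]N)n(c(c(C#N)c1-c1scc[cH:5]1)=O)C`

N6 stays on Rh2 on both sides of the step, and the cyano group, the ring carbonyl and the hydrazine arm stay on the pyrimidinone ring. The tert-butyl group stays on its carboxyl carbon. I set the whole step down. `[Rh+2:2]<-1<-2<-3<-4(<-[c]5([c]4(C)[c-]1([c]2(C)[c]53C)C)C)([O:3]C(C(C)(C)C)=[O:4])<-[n:6]1c([NH:1]N)n(c(c(C#N)c1-c1scc[cH:5]1)=O)C>>[Rh+2:2]1<-2<-3<-4<-5(<-[O:3]=C(C(C)(C)C)[OH:4])(<-[n:6]6c(c(c(=O)n(C)c6[NH:1]N)C#N)-c6[c:5]1ccs6)<-[c]1(C)[c-]2(C)[c]3([c]4(C)[c]51C)C` The step is a carbon-hydrogen cleavage at rhodium in which a bound carboxylate takes the hydrogen. In the drawing Rh2-C5 and H5-O4 form while C5-H5 breaks. Behind both geometries and energies stands OrbMol v2, a neural network potential. The ligands of Rh2 at the start include pentamethylcyclopentadienyl and pivalate. Pivalate sits on Rh2 through O3 alone, with O4 as its carbonyl oxygen. The thiophene sits on the pyrimidinone ring next to N6, and C5 carries H5. Though it is not drawn, at the start C5 is in contact with Rh2. The whole holds a single positive charge in all, and no counterion was included.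

The forecaster had a note on the starting form, the drawing and the kind of step, and no number. It read the start as well advanced, with C5 already touching Rh2, the pivalate held through O3 only and O4 near H5, and it took the costly opening of the chelate and the approach of the arene as already paid, leaving only the concerted proton shift. It weighed the electron-rich ring, which made the metal less electrophilic, against the overall cationic charge, which kept it reactive, and it counted pivalate as a fairly strong base, a help to O4 in taking H5. The thiophene carbon seemed reasonably nucleophilic and N6 held the substrate in place, while the electron-poor cyano pyrimidinone weakened that donor a little and the crowded metal added some strain, and it settled on a barrier much smaller than one counted from a full chelate. For the end it pictured a firm Rh2-C5 bond with pivalic acid still bound through O3, and it judged that trading a weak agostic contact and the bond from C5 to H5 for a metal-carbon bond and a bond from O4 to H5 went moderately downhill. At the saddle point it placed Rh2-C5 almost formed and C5-H5 well stretched, with the proton about midway.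

OrbMol v2 approximates ωB97M-V/def2-TZVPD; a small network trained at this level on similar steps corrected its electronic energies. Now I turn to the energies. Counting starts at the starting minimum, with gas-phase electronic energy. The path begins with a climb of 10.2 kcal/mol to the saddle point. The barrier is that of one initial conformer. The barrier is counted from the form with one free carboxylate arm, not from the chelate. For the barrier the guess stood at 8.0 kcal/mol, 2.2 kcal/mol too low. The second minimum sits 3.5 kcal/mol below the first. On the end minus the start the forecaster offered -6.0 kcal/mol, which is 2.5 kcal/mol too low. I also write down a return barrier of 13.7 kcal/mol. Zero-point energy is missing from the electronic energies, and a hydrogen moves in this step.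

Now I follow the atoms. Rh2-C5 moves from 2.56 Å through 2.19 Å in the transition structure to 2.04 Å. For Rh2-C5 at the saddle point the guess came to 2.17 Å, 0.02 Å too short. C5-H5 passes from 1.09 Å before the step to 1.35 Å at the saddle. The guess for C5-H5 in the transition structure, 1.36 Å, proved 0.01 Å too long. H5-O4 runs from 1.30 Å in the transition state to 0.99 Å after the step. At the transition state the angle C5-H5-O4 comes to 168°. I look at the carboxyl group on the metal next. Rh2-O3 is 2.07 Å before the step, 2.12 Å at the saddle point and 2.18 Å after the step. The angle O3-Rh2-C5 is 101° at the saddle point. The new ring runs from Rh2 through C5 and the thiophene and pyrimidinone carbons to N6. The angle N6-Rh2-C5 runs from 77° in the transition state to 78° after the step. Then I check the hydrazine arm, where H1 sits on the nitrogen nearest the pyrimidinone ring. Before the step the distance H1···O3 is 1.9 Å, at the transition state 2.0 Å, after the step 2.5 Å. Just this step of the cycle was computed.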